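Student: How high is the barrier for this addition, and how far does the number differ from one level of theory to the next?

Tutor: Let us start with the drawing, and take our time over it: `COC(=O)[CH:5]=[N+:8]=[N-:9].CCN=[C:1]=[S:4]>>CC/N=[C:1]1/[N:9]=[N:8][C@H:5](C(=O)OC)[S:4]1`. On the diazo side, C5 carries one hydrogen and the methyl ester group, and it is joined to N8, with N9 at the end of the chain. In the isothiocyanate, C1 stands between S4 and the nitrogen that bears the ethyl group. Compare the two sides and you can pick out the changes. Two bonds form: C5-S4 and N9-C1. C5-N8 drops to a single bond, and S4-C1 drops to a single bond. The product holds a five-membered ring of C1, N9, N8, C5 and S4.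

As drawn, from left to right, this step is a 1,3-dipolar cycloaddition of a diazo compound to an isothiocyanate. This way round at the carbon-sulfur double bond is one of several ways in which these two partners could add: at either double bond of the isothiocyanate group, and either way round at each; calculation alone does not settle which way such partners take in an experiment.

The saddle point and the minima on both sides were optimised at B3LYP-D3(BJ)/def2-SVP, and every other level here is a single point on those geometries. Two questions are open for this way of adding. How high does the saddle point stand above the separated molecules? And where do the two sides of the reaction lie relative to each other?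

What follows is electronic energy at B3LYP-D3(BJ)/def2-SVP in the gas phase, with each barrier counted from the separated molecules, wherever nothing else is named. For this step, the calculation arrives at a barrier that comes to 28.8 kcal/mol in electronic energy above the separated molecules at B3LYP-D3(BJ)/def2-SVP in the gas phase. Between the two sides stands a reaction energy of -4.2 kcal/mol in electronic energy between the separate, relaxed molecules of the two sides at B3LYP-D3(BJ)/def2-SVP in the gas phase.

Now we can go through the other levels, one functional after another and one basis set after another. Two of them carry the functional of the geometry's own level, each with a different basis set. The first of these brings a barrier that comes to 26.9 kcal/mol in electronic energy above the separated molecules at B3LYP-D3(BJ)/6-31G(d)//B3LYP-D3(BJ)/def2-SVP in the gas phase, and beside it stands a reaction energy of -8.5 kcal/mol in electronic energy between the separate, relaxed molecules of the two sides at B3LYP-D3(BJ)/6-31G(d)//B3LYP-D3(BJ)/def2-SVP in the gas phase. Going from B3LYP-D3(BJ)/def2-SVP to B3LYP-D3(BJ)/6-31G(d)//B3LYP-D3(BJ)/def2-SVP, in electronic energy in the gas phase, lowers the barrier, counted from the separated molecules, by 1.9 kcal/mol. The second brings a barrier that comes to 30.7 kcal/mol in electronic energy above the separated molecules at B3LYP-D3(BJ)/def2-TZVP//B3LYP-D3(BJ)/def2-SVP in the gas phase, paired with a reaction energy of -2.5 kcal/mol in electronic energy between the separate, relaxed molecules of the two sides at B3LYP-D3(BJ)/def2-TZVP//B3LYP-D3(BJ)/def2-SVP in the gas phase. Going from B3LYP-D3(BJ)/def2-SVP to B3LYP-D3(BJ)/def2-TZVP//B3LYP-D3(BJ)/def2-SVP, in electronic energy in the gas phase, raises the barrier, counted from the separated molecules, by 1.9 kcal/mol.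

Next comes a different functional, taken with each of those two basis sets in turn. The first pairing yields a barrier that comes to 30.2 kcal/mol in electronic energy above the separated molecules at M06-2X/6-31G(d)//B3LYP-D3(BJ)/def2-SVP in the gas phase, and with it comes a reaction energy of -11.4 kcal/mol in electronic energy between the separate, relaxed molecules of the two sides at M06-2X/6-31G(d)//B3LYP-D3(BJ)/def2-SVP in the gas phase. Going from B3LYP-D3(BJ)/def2-SVP to M06-2X/6-31G(d)//B3LYP-D3(BJ)/def2-SVP, in electronic energy in the gas phase, raises the barrier, counted from the separated molecules, by 1.4 kcal/mol. The second pairing yields a barrier that comes to 33.8 kcal/mol in electronic energy above the separated molecules at M06-2X/def2-TZVP//B3LYP-D3(BJ)/def2-SVP in the gas phase, next to a reaction energy of -5.7 kcal/mol in electronic energy between the separate, relaxed molecules of the two sides at M06-2X/def2-TZVP//B3LYP-D3(BJ)/def2-SVP in the gas phase. Going from B3LYP-D3(BJ)/def2-SVP to M06-2X/def2-TZVP//B3LYP-D3(BJ)/def2-SVP, in electronic energy in the gas phase, raises the barrier, counted from the separated molecules, by 5.0 kcal/mol.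

One level remains, with a third functional and the second of those basis sets. Here the calculation has a barrier that comes to 29.1 kcal/mol in electronic energy above the separated molecules at PBE0-D3(BJ)/def2-TZVP//B3LYP-D3(BJ)/def2-SVP in the gas phase, and for the two sides a reaction energy of -10.8 kcal/mol in electronic energy between the separate, relaxed molecules of the two sides at PBE0-D3(BJ)/def2-TZVP//B3LYP-D3(BJ)/def2-SVP in the gas phase. Going from B3LYP-D3(BJ)/def2-SVP to PBE0-D3(BJ)/def2-TZVP//B3LYP-D3(BJ)/def2-SVP, in electronic energy in the gas phase, moves the barrier, counted from the separated molecules, by 0.3 kcal/mol: the two values count as about the same.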